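Two bonds have to change in `C[Si-:3](C)[S@H+:4]C1(C2CC2)CC1>>C[SiH:3](C)[S:4]C1(C2CC2)CC1`: Si3-H4 forms and S4-H4 breaks. As drawn, from left to right, this step is a shift of a hydrogen from sulfur to silicon in the Lewis adduct of a silylene with a single thiol molecule, the second half of the insertion into the S-H bond, computed in the gas phase.

What stands on the left? One molecule, drawn with two formal charges: a minus on Si3 and a plus on S4. Si3 carries two methyl groups and has three bonds in all, which with the minus charge leaves it one lone pair. S4 has three bonds as well, one of them to H4, and with the plus charge it also keeps one lone pair.

What is the organic group on sulfur? It consists of two three-membered carbon rings joined by one carbon-carbon bond. The ring carbon attached to sulfur is the one that carries the other ring, and it bears no hydrogen.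

What stands on the right? Again one molecule, this time with no formal charge on any atom. The former H4 is bonded to Si3, which now has four bonds and no lone pair. S4 has two bonds, no hydrogen and two lone pairs.

Between which atoms does H4 change partner? Between two atoms that are bonded to each other.

Everything here is at B3LYP-D3(BJ)/def2-SVP in the gas phase, the geometries and harmonic frequencies too; both reaction energies are differences between the reactant and the product, each at its lowest located minimum, product side less reactant side; in this class one molecule becomes another; free energies are for ideal gases at 298.15 K, each species at 1 atm; the entropy term of a correction is minus that temperature times the change of entropy, so a loss of entropy gives it a plus sign. This step's reaction energy is -52.6 kcal/mol in electronic energy and -50.7 kcal/mol in free energy: a correction of +1.9 kcal/mol. The entropy term, taken alone, is +1.4 kcal/mol: the number of molecules does not change, so translation stays and most of rotation too; what is left of the correction, +0.5 kcal/mol, is zero-point energy and thermal enthalpy.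

For the 17,607 computed steps of whatever class in which one molecule becomes another, the largest with 26 non-hydrogen atoms, the median correction is +0.1 kcal/mol, four in five from -1.6 kcal/mol to +3.1 kcal/mol; a step of an unknown class can go by the rule by the count of molecules: its electronic reaction energy alone, with a margin of 3.0 kcal/mol. Within the class, over 141 counted steps, the correction has its median at +1.3 kcal/mol; +0.5 kcal/mol to +2.2 kcal/mol holds four of five; the step told here stands inside that range. The class's own rule puts the reaction energy in free energy of a further step of the class at its electronic reaction energy plus 1.3 kcal/mol, margin 0.9 kcal/mol (how far that range reaches from its median: at least four in five of the counted steps stay within that margin); such a margin covers the correction alone and says nothing of how accurate either reaction energy is; the class's margin, 0.9 kcal/mol, is more than half of its median correction's 1.3 kcal/mol: the class's rule tells the sign of the correction rather than its size.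

On this step the rule by the count of molecules adds nothing: -52.6 kcal/mol against -50.7 kcal/mol computed, 1.9 kcal/mol apart, inside the count's margin of 3.0 kcal/mol. By the class's median, -52.6 kcal/mol plus 1.3 kcal/mol, the estimate for this step is -51.3 kcal/mol: a gap of 0.6 kcal/mol to the computed -50.7 kcal/mol, inside the class's margin of 0.9 kcal/mol; on this step the class's rule is the closer of the two.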